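Take the four dienes first and read them as drawn, before any energy enters. Here they are, in the order we will keep: `[CH2:8]=[CH:9]/[CH:2]=[CH:5]/C` with a methyl group, `C=C/C=C/F` with a fluoro group, `C=C/C=C/SC` with a methylthio group, and `C=C/C=C/C(C)=O` with an acetyl group. Each one meets the same aldehyde, `[O:3]=[CH:6]c1ncco1`. Its carbonyl carbon C6 bears one hydrogen and an oxazole ring, and its carbonyl oxygen is O3.

Where does the varied group sit? On C5, an end carbon of the diene chain and itself a reacting atom. In every diene C2-C5 is drawn as a double bond, and the group hangs directly on it. The other end of the chain, C8, is a bare methylene end in all four.

Now you can read the reaction, here for the methyl member with labels on the reacting atoms: `C/[CH:5]=[CH:2]/[CH:9]=[CH2:8].c1coc([CH:6]=[O:3])n1>>C[C@@H:5]1[CH:2]=[CH:9][CH2:8][C@@H:6](c2ncco2)[O:3]1`. What has to happen? Two bonds form, C8-C6 and C5-O3, and at the transition state the reacting atoms form a ring of six atoms. C6-O3 drops to a single bond. C2-C5 drops to a single bond, C8-C9 drops to a single bond, and C9-C2 rises to a double bond. The drawn product, `C[C@@H:5]1[CH:2]=[CH:9][CH2:8][C@@H:6](c2ncco2)[O:3]1`, is a six-membered ring with one oxygen in it. The group stays on C5, the oxazole ring stays on C6, and both of these carbons end up bonded to O3. The oxazole ring itself is drawn alike on both sides of the arrow.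

What differs from member to member, then? The group on C5 and nothing else. You can sort the four by the atom that C5 is bonded to in that group. In the methyl and the acetyl member it is a carbon, and in the acetyl member this carbon also bears a carbonyl oxygen. In the fluoro and the methylthio member it is an atom other than carbon: fluorine in one, sulfur in the other. In the products of these two, C5 carries that atom and O3 at once.

What should the group on C5 do to the barrier? The forecaster reasoned that the aldehyde was the electron-poor partner. It reasoned that a diene made richer in electrons would have a lower barrier and that a poorer diene would have a higher one. The forecaster expected the methylthio group to be the strongest donor of the four. Its sulfur lone pair should feed the diene and should give the lowest barrier. The methyl group was thought to be a weak donor that would come second. The fluoro group was ambiguous to the forecaster. The forecaster reasoned that the lone pairs on fluorine would donate weakly and that its strong inductive pull would drain the diene. It expected repulsion between lone pairs at the forming bond from O3 to the fluorinated carbon. The forecaster judged that the fluoro member would sit above the methyl member. The acetyl group was expected to pull electron density out of the diene. The forecaster expected that it would give the highest barrier of the four.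

Let us fix the ground before the numbers: energies are given in electronic energy at ωB97M-V/def2-TZVP//B3LYP-D3(BJ)/def2-SVP in the gas phase and a barrier is counted from the separated molecules, unless something else is named. The members are compared by their exo transition states, and the endo ones are left out. How high are the four barriers? The blind forecast that the barriers would rise in the order the methylthio member, the methyl member, the fluoro member and the acetyl member holds as far as the calculation tells them apart: in rising order of the barrier in electronic energy above the separated molecules at ωB97M-V/def2-TZVP//B3LYP-D3(BJ)/def2-SVP in the gas phase: the methylthio member, 18.0 kcal/mol; the fluoro member, 20.5 kcal/mol, and the methyl member, 21.2 kcal/mol, about the same; the acetyl member, 24.2 kcal/mol. Across the four members you are looking at a range of 6.2 kcal/mol between the lowest and the highest value of the barrier in electronic energy above the separated molecules at ωB97M-V/def2-TZVP//B3LYP-D3(BJ)/def2-SVP in the gas phase in the series. The density functional used for the geometries gives a range of 5.9 kcal/mol between the lowest and the highest value of the barrier in electronic energy above the separated molecules at B3LYP-D3(BJ)/def2-SVP in the gas phase in the series.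

What else changes from member to member? Begin with the whole step, from the separate molecules to the product: in rising order of the reaction energy in electronic energy between the separate, relaxed molecules of the two sides at ωB97M-V/def2-TZVP//B3LYP-D3(BJ)/def2-SVP in the gas phase: the fluoro member, -37.1 kcal/mol; the methylthio member, -31.1 kcal/mol; the methyl member, -29.3 kcal/mol; the acetyl member, -26.0 kcal/mol.

Does the reaction energy go along with the barrier here?

Among the four members, in four of the five pairs that differ in both, the lower barrier in electronic energy above the separated molecules at ωB97M-V/def2-TZVP//B3LYP-D3(BJ)/def2-SVP in the gas phase goes with the lower reaction energy between the separate, relaxed molecules of the two sides, in the other one with the higher.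

Next come the two new bonds at the transition state. For these, bond orders are Wiberg bond orders in the IAO basis, at B3LYP-D3(BJ)/def2-SVP. Take C5-O3, the new bond at the carbon that bears the group. For this bond, in rising order of the share of its change in bond order that C5-O3 has made at the transition state: the fluoro member, 35%, and the methylthio member, 35%, about the same; the methyl member, 41%, and the acetyl member, 42%, about the same.

And does that share go along with the barrier?

Among the four members, in every pair that differs in both, the lower barrier in electronic energy above the separated molecules at ωB97M-V/def2-TZVP//B3LYP-D3(BJ)/def2-SVP in the gas phase goes with the smaller share of its change in bond order that C5-O3 has made at the transition state; in two further pairs the barrier differs though that share does not.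

Now the other new bond, C8-C6, at the bare methylene end. C8-C6 has covered 41% of the way to its product bond order at the transition state of the methyl member, and C8-C6 has covered 41% of the way to its product bond order at the transition state of the fluoro member. Turning to the remaining pair, C8-C6 has covered 50% of the way to its product bond order at the transition state of the methylthio member, and C8-C6 has covered 46% of the way to its product bond order at the transition state of the acetyl member. For the methyl member you can set the two new bonds side by side: C8-C6 and C5-O3 are about equally far along at the transition state of the methyl member.

How evenly do the two bonds change in each member? The two members with a carbon on C5 carry a synchronicity of 0.99 at the transition state of the methyl member and a synchronicity of 0.96 at the transition state of the acetyl member. The two with fluorine or sulfur on C5 carry a synchronicity of 0.92 at the transition state of the fluoro member and a synchronicity of 0.82 at the transition state of the methylthio member.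

Where on the path do these saddle points sit? The transition state of the methyl member is central, the transition state of the methylthio member is central, and the transition state of the acetyl member is central. Look at the two forming bonds as a pair in these three. The two forming bonds have made 41% of their change in bond order on average at the transition state of the methyl member. The two forming bonds have made 42% of their change in bond order on average at the transition state of the methylthio member, and the two forming bonds have made 44% of their change in bond order on average at the transition state of the acetyl member. That leaves one member to place. The transition state of the fluoro member is early, and the two forming bonds have made 38% of their change in bond order on average at the transition state of the fluoro member.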